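Which bonds have to be made and broken in the step `C/[N+:3]([CH2-:2])=[CH:6]\C#N.FC(F)(F)C(F)(F)[CH:1]=[CH2:8]>>C[N:3]1[CH2:2][C@@H:1](C(F)(F)C(F)(F)F)[CH2:8][C@@H:6]1C#N`, and where does this step stand within its class? As drawn, from left to right, this step is a 1,3-dipolar cycloaddition of an azomethine ylide to an alkene.

The bonds to be made are C6-C8 and C2-C1, and each joins a carbon of the ylide to a carbon of the alkene. As drawn, no bond is broken outright. C8-C1 drops to a single bond. The carbon-nitrogen double bond that ends at C6 in the ylide is drawn single in the product.

The azomethine ylide `[CH2-:2]/[N+:3](C)=[CH:6]/C#N` is neutral overall and is drawn with two formal charges, a positive one on N3 and a negative one on C2. N3 carries a methyl group and is bonded to both reacting carbons of the ylide. C2 is a methylene carbon, while C6 carries one hydrogen and the cyano group. The alkene `[CH2:8]=[CH:1]C(F)(F)C(F)(F)F` has a methylene end, C8, and its other alkene carbon, C1, carries one hydrogen and the pentafluoroethyl group. C2 therefore becomes bonded to the carbon with the pentafluoroethyl group, and C6 to the methylene end.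

The product `C[N:3]1[CH2:2][C@@H:1](C(F)(F)C(F)(F)F)[CH2:8][C@@H:6]1C#N` is a pyrrolidine, a saturated five-membered ring of one nitrogen and four carbons, and it is drawn with no formal charge. C1 and C6 are drawn as stereocentres, and C8 is the ring carbon between them.

Electronic energies in the gas phase are used throughout; both levels are run on one set of geometries, from B3LYP-D3(BJ)/def2-SVP; reaction energies are differences between the separate, relaxed molecules of the two sides. The reaction energy of this step is -60.4 kcal/mol at B3LYP-D3(BJ)/def2-SVP, -67.0 kcal/mol at ωB97M-V/def2-TZVP, a shift of -6.6 kcal/mol. Within the class, over 449 counted steps, shifts run from -8.5 kcal/mol to -5.0 kcal/mol in eight cases of ten, with a median of -6.9 kcal/mol; among those counted, this step lies inside that span. As to a further step of the class, take 6.9 kcal/mol off the value at B3LYP-D3(BJ)/def2-SVP, and the result estimates its reaction energy at ωB97M-V/def2-TZVP, usually to within 1.9 kcal/mol, that span's farthest reach from its median; the margin tells how well the one level can stand in for the other in this class, not how accurate either is. This step by the rule: -60.4 kcal/mol less 6.9 kcal/mol comes to -67.3 kcal/mol; the value computed at ωB97M-V/def2-TZVP is -67.0 kcal/mol; the difference, 0.3 kcal/mol, is inside the margin.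

How often such an estimate holds was counted on some computed cases of the class; for further cases it may hold less often.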